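`C[C:8]([O:3][C@@H:7](C1CC1)[CH:1]=[CH2:9])=[CH2:5]>>C[C:8](=[O:3])[CH2:5][CH2:9]/[CH:1]=[CH:7]\C1CC1`

`C[C:8]([O:3][C@@H:7](C(N)=O)[CH:1]=[CH2:9])=[CH2:5]>>C[C:8](=[O:3])[CH2:5][CH2:9]/[CH:1]=[CH:7]\C(N)=O`

Taken from left to right as drawn, the one reaction is a Claisen-type [3,3]-sigmatropic rearrangement of an allyl vinyl or allyl aryl ether, sulfide or amine and so is the other.

The reacting atoms are the same in the cyclopropyl member and in the carbamoyl member. On the left-hand side of each stands an ether: O3 links C8, which bears a methyl group and is double-bonded to the methylene end C5, with C7, which bears a hydrogen, the varied group and a vinyl unit made of C1 and C9. On the right-hand side of each stands an open-chain ketone, with C8 as its carbonyl carbon and a carbon-carbon double bond at the far end of the chain. The right-hand side has the new bond C5-C9, and O3-C7 is gone. C8-O3 rises to a double bond, and so does C7-C1; C5-C8 drops to a single bond, and so does C1-C9. The one group changed is the group on C7: a three-membered ring in the cyclopropyl member, a carbonyl carbon bearing an amino group in the carbamoyl member. On the left-hand side this group sits on C7, the carbon that holds O3. On the right-hand side it sits on the same atom, now a carbon of the double bond to C1.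

Reactants and products keep the structures optimised at B3LYP-D3(BJ)/def2-SVP, at whichever level their energy is computed; neither the kind of energy nor the medium changes: each number is an electronic reaction energy in the gas phase; lower means more negative or less positive, and a lower member is named only where the two differ by more than 1.0 kcal/mol; for both members the reaction energy is taken between the reactant and the product, each at its lowest located minimum, right-hand side less left-hand side.

For the reaction energy at B3LYP-D3(BJ)/def2-SVP the calculation returns -20.6 kcal/mol for the cyclopropyl member and -24.4 kcal/mol for the carbamoyl member: the carbamoyl member is lower in reaction energy by 3.8 kcal/mol.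

At ωB97M-V/def2-TZVP the cyclopropyl member shows a reaction energy of -20.3 kcal/mol, the carbamoyl member one of -22.3 kcal/mol, so that the carbamoyl member lies 2.0 kcal/mol lower.

The difference, the carbamoyl member's reaction energy less the cyclopropyl member's, is what a formal exchange would cost or give: the carbamoyl member's reaction forwards together with the cyclopropyl member's backwards.

The cyclopropyl member's reaction energy shifts by +0.3 kcal/mol between B3LYP-D3(BJ)/def2-SVP and ωB97M-V/def2-TZVP; the carbamoyl member's shifts by +2.1 kcal/mol; with its sign, the difference is -3.8 kcal/mol before and -2.0 kcal/mol after the change, 1.8 kcal/mol apart.

For this class the count runs over 1,459 pairs, which draw on 1,490 reactions: signs aside, the median is 1.1 kcal/mol for a reaction energy's shift and 0.7 kcal/mol for a difference's change, and 1.5 kcal/mol bounds the change in eight pairs out of ten; of 1,071 pairs with a lower member at B3LYP-D3(BJ)/def2-SVP, that member is still the lower at ωB97M-V/def2-TZVP in 929, the other one in 1, and the call is too close in 141; this pair is part of that count.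

If the pair is a new one of this class, carry the difference at B3LYP-D3(BJ)/def2-SVP over unchanged; eight times out of ten the difference at ωB97M-V/def2-TZVP lies within 1.5 kcal/mol of that; the ranking is kept in 929 of 1,071 ranked pairs; one reaction energy alone shifts by 1.1 kcal/mol in the median, more than the 0.7 kcal/mol of a difference but short of double; the counts compare one setting with the other and give no verdict on either level.

This pair's own difference changes by 1.8 kcal/mol between the two settings, outside the rule's 1.5 kcal/mol; the ranking is the same both times: the carbamoyl member lies lower at B3LYP-D3(BJ)/def2-SVP and at ωB97M-V/def2-TZVP.

How often such an estimate holds was counted on some computed cases of the class; for further cases it may hold less often.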